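The forecaster could see the drawn molecules, the list of bonds that change, and the method that was going to be used. It could see no energy, no length and no bond order.

What do the structures say? In the pair that reacts, partner A is `C#[C:7][CH2:5][OH:6]`, which bears C5, O6, C7 and H6, and partner B is `C=C(C)[C:3](=[O:2])O`, which bears O2 and C3. The whole step reads `C#[C:7][CH2:5][OH:6].C=C(C)[C:3](O)=[O:2]>>[O:6]=[CH2:5].C#[C:7][C:3](O)(C(=C)C)[OH:2]`. Two bonds form, C7-C3 and O2-H6. Two bonds break, C5-C7 and O6-H6. C5-O6 rises to a double bond, and C3-O2 drops to a single bond. The products are `C=O` and `C#CC(O)(O)C(=C)C`, and the reacting atoms form a ring of six atoms at the transition state.

How would the barrier be judged from that alone? The forecaster reasoned that moving a carbon atom round such a ring should be harder than moving a hydrogen. It thought that C5-C7 was a strong bond to give up. It argued that the directed orbital on C7 could not bridge two centres as smoothly as a round hydrogen atom would. The acid carbon C3 was thought to be a poor place of attack, since its hydroxyl group and the neighbouring alkene should feed electrons into it. A high barrier was therefore expected.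

Where on the path should the saddle point lie? The forecaster judged that a carbon bearing two hydroxyl groups would be worse off than the acid it came from. It concluded that the step should cost energy and that the transition state should come late. C5-C7 was expected to be stretched long there. The forecaster assumed that negative charge on O6 would be needed to push C7 off C5, and it reasoned, mistakenly, that this charge would be relieved by handing H6 to O2, a transfer that in fact builds up the charge on O6. The proton was thus expected to sit close to O2.

What does the geometry look like? For the proton, the optimised saddle point has O2-H6 at 1.01 Å at the transition state and O6-H6 at 1.64 Å. On the new bond to hydrogen, the forecast of 1.10 Å for O2-H6 came out 0.09 Å too long, which counts as a hit.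

And the carbon transfer? The same structure shows C5-C7 at 1.83 Å and C7-C3 at 1.84 Å. The forecast of 2.10 Å for C5-C7 came out 0.27 Å too long.

How far have the bonds come? A word on the measure is due here: bond orders are Wiberg bond orders in the IAO basis and charges are IAO charges, at B3LYP-D3(BJ)/def2-SVP. On that measure O6-H6 has made 86% of its change in bond order at the transition state, and O2-H6 has made 84% of its change in bond order. For the carbon atoms, C5-C7 has made 45% of its change in bond order, and C7-C3 has made 56% of its change in bond order. Over the whole set, on average the four forming and breaking bonds stand at 68% of their change in bond order. As to the place of the saddle point, the blind forecast that the transition state would be late holds: the transition state is late.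

How high is the climb? The convention comes before the value: barriers are counted from the complex of the two partners; unless something else is named they are given in electronic energy, in the gas phase, at M06-2X/def2-TZVP//B3LYP-D3(BJ)/def2-SVP. The two ends of the path are separated by a reaction energy in electronic energy between the minima at the two ends of the path at M06-2X/def2-TZVP//B3LYP-D3(BJ)/def2-SVP in the gas phase that comes to 31.8 kcal/mol. For the climb itself the calculation gives a barrier in electronic energy above the complex of the two partners at M06-2X/def2-TZVP//B3LYP-D3(BJ)/def2-SVP in the gas phase that comes to 66.7 kcal/mol. Against that value, the blind forecast of 52.0 kcal/mol for the barrier in electronic energy above the complex of the two partners at M06-2X/def2-TZVP//B3LYP-D3(BJ)/def2-SVP in the gas phase came out 14.7 kcal/mol too low.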